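Two structures, one arrow. I write the step down before anything else: `COC[C:4]#[N+:6][S-:2].CS[CH:1]=[CH2:5]>>COC[C:4]1=[N:6][S:2][CH2:5][C@@H:1]1SC`.

The forecaster thought of a linear dipole with C4 and S2 as its two ends. The step drawn here, read from left to right, is a 1,3-dipolar cycloaddition of a nitrile sulfide to an alkene. Partner A is `COC[C:4]#[N+:6][S-:2]`, which bears S2, C4 and N6, and partner B is `[CH2:5]=[CH:1]SC`, which bears C1 and C5.

I read the drawing atom by atom. C4 carries the methoxymethyl group. N6 links C4 to S2. C1 carries the methylthio group. C5 is the methylene end of the double bond. Two bonds form: C4-C1 and S2-C5. C1-C5 drops to a single bond. C4-N6 is drawn triple on the left and double on the right. The ring of the product has five members. I commit to that reading.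

What should the transition state look like from the structures alone? The forecaster reasoned that carbon-carbon bonds are short. It reasoned that the overlap at the carbon end of the dipole is tight. The forecaster expected C4-C1 to be the shorter of the two contacts at the transition state. The forecaster judged S2-C5 to be intrinsically long. It thought the diffuse sulfur lone pair would keep that contact stretched. The forecaster pictured a strongly stabilized ring with a conjugated carbon-nitrogen double bond. It concluded that the step should be very exothermic. The forecaster reasoned that such a step should have an early transition state. Both forming bonds should still be long there relative to their final values. The forecaster thought of nitrile sulfides as short-lived dipoles with low barriers. It expected a low barrier above a weakly bound complex.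

I turn to the calculation now. Geometry comes first, energy last.

I start on the carbon side. The target is a C4-C1 distance of 1.52 Å at the product end of the path. Against that target the optimised structure has a C4-C1 distance of 2.21 Å at the transition state. The forecast of 2.22 Å for C4-C1 is 0.01 Å longer than the calculated value and counts as a hit.

I move to the sulfur side. Here the target is an S2-C5 distance of 1.85 Å at the product end of the path. The same optimised structure has an S2-C5 distance of 2.69 Å at the transition state. The forecast of 2.62 Å for S2-C5 is 0.07 Å shorter than the calculated value and counts as a hit.

Lengths are one gauge. I want a second one. The bond orders are of Wiberg's kind, in the IAO basis and the charges are IAO charges, at B3LYP-D3(BJ)/def2-SVP.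

How far have the bonds come? The new contacts carry a bond order of 0.31 for C4-C1 at the transition state and a bond order of 0.30 for S2-C5. The old bonds have their own readings, and the calculation assigns a bond order of 2.17 for C4-N6 and a bond order of 1.60 for C1-C5. I convert the new contacts to progress. C4-C1 stands at 31% of its change in bond order. S2-C5 stands at 30% of its change in bond order. On average the two forming bonds stand at 31% of their change in bond order. C4-C1 and S2-C5 are about equally far along at the transition state. One further figure belongs here: the structure has a synchronicity of 0.98 at the transition state. The blind forecast that the transition state would be early holds: the transition state is early. On the shape of the whole path, the path has a single stage.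

How much charge has crossed between the partners? The computed values are a net charge of 0.01 e on partner A at the transition state and a net charge of -0.01 e on partner B at the transition state.

My last question is how high the climb is. I need the convention before any energy. Barriers are counted from the complex of the two partners; unless something else is named they are given in electronic energy, in the gas phase, at ωB97M-V/def2-TZVP//B3LYP-D3(BJ)/def2-SVP.

I take the whole step before its barrier. Overall the step carries a -43.0 kcal/mol reaction energy in electronic energy between the minima at the two ends of the path at ωB97M-V/def2-TZVP//B3LYP-D3(BJ)/def2-SVP in the gas phase.

One look at the frontier orbitals comes next. The gap from the HOMO of partner B to the LUMO of partner A at B3LYP-D3(BJ)/def2-SVP, 5.1 eV, is smaller than the gap from the HOMO of partner A to the LUMO of partner B at B3LYP-D3(BJ)/def2-SVP, 6.2 eV.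

Now the climb itself. The calculation arrives at a barrier of 17.2 kcal/mol in electronic energy above the complex of the two partners at ωB97M-V/def2-TZVP//B3LYP-D3(BJ)/def2-SVP in the gas phase. The blind forecast of 12.0 kcal/mol for the barrier in electronic energy above the complex of the two partners at ωB97M-V/def2-TZVP//B3LYP-D3(BJ)/def2-SVP in the gas phase lies 5.2 kcal/mol under the calculated value.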